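`CS[C:4](=[S:9])[O:8][CH2:3][CH2:6]C1CC1`

Notes for later. C4 carries a methylthio group and the thiocarbonyl sulfur S9, and it is tied through O8 to the methylene carbon C3. Next to C3 sits C6, which holds a cyclopropyl ring and the hydrogen H6. Drawn out, the step is `CS[C:4](=[S:9])[O:8][CH2:3][CH2:6]C1CC1>>CS[C:4]([SH:9])=[O:8].C1CC1[CH:6]=[CH2:3]`. The step drawn here, read from left to right, is a Chugaev elimination.

Reading the drawing: H6-S9 forms, H6-C6 breaks and C3-O8 breaks. C6-C3 rises to a double bond, O8-C4 rises to a double bond, and C4-S9 drops to a single bond. At the transition state the reacting atoms C6, C3, O8, C4, S9 and H6 form a ring of six atoms.

The forecaster reasoned that nothing would leave as a separate fragment before the ring closed, and it concluded that the step would run in one stage over one saddle. The forecaster argued that the hydrogen would have to leave carbon before it could sit properly on sulfur, so it expected H6-C6 to change before H6-S9. The forecaster judged that the bonds lost and the bonds gained would nearly balance in energy, and it inferred that the transition state would be central. The forecaster inferred a value for the barrier from eliminations through rings of this size.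

Now the calculation itself. What follows is electronic energy at B3LYP-D3(BJ)/def2-SVP in the gas phase wherever nothing else is named, with each barrier counted from the minimum at the reactant end of the path. Bond orders are Wiberg bond orders in the IAO basis.

The three bonds to watch are H6-S9, H6-C6 and C3-O8: 2% into the stretch of the path in which the bonds change, the electronic energy at B3LYP-D3(BJ)/def2-SVP in the gas phase stands at 22.2 kcal/mol above the minimum at the reactant end of the path; H6-S9 is 2.23 Å long (bond order 0.04), H6-C6 is 1.10 Å long (0.89), C3-O8 is 1.56 Å long (0.83).

Where does the transition state lie? The transition state lies at 55% of the stretch of the path in which the bonds change. The same three bonds at that point: 55% into the stretch of the path in which the bonds change, the electronic energy at B3LYP-D3(BJ)/def2-SVP in the gas phase stands at 39.7 kcal/mol above the minimum at the reactant end of the path; H6-S9 is 1.81 Å long (bond order 0.32), H6-C6 is 1.24 Å long (0.57), C3-O8 is 2.04 Å long (0.34).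

For the height of this saddle, the calculation gives a 45.3 kcal/mol barrier in electronic energy above the minimum at the reactant end of the path at ωB97M-V/def2-TZVP//B3LYP-D3(BJ)/def2-SVP in the gas phase. The path's own energies give a 39.7 kcal/mol barrier in electronic energy above the minimum at the reactant end of the path at B3LYP-D3(BJ)/def2-SVP in the gas phase. The blind forecast of 37.0 kcal/mol for the barrier in electronic energy above the minimum at the reactant end of the path at B3LYP-D3(BJ)/def2-SVP in the gas phase was 2.7 kcal/mol too low.

The blind forecast that the transition state would be central holds: judged by how far the bond changes have come at the transition state, 45% on average (under 40% early, over 60% late), the transition state is central; the per cent of the stretch says where it lies on the way, which is another measure. Now C3-O8 against the two bonds at H6. C3-O8 is further along than H6-S9 at the transition state, and at the transition state, C3-O8 is further along than H6-C6.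

Do the bonds change together or one after the other? The blind forecast that the path would run in one stage holds: along the path the bonds change in one stage. At H6, H6-C6 is half changed at 61% of the stretch of the path in which the bonds change, and H6-S9 is half changed at 63% of that stretch. For the carbon-oxygen bond, C3-O8 is half changed at 47% of that stretch. Turning to the sequence at H6, the blind forecast that H6-C6 would change before H6-S9 along the path stays open: the calculation does not settle it.

The point at 55% of the stretch of the path in which the bonds change is not the path's end: its energy stands 34.4 kcal/mol above the minimum at the product end of the path. The step carries a reaction energy of 5.3 kcal/mol in electronic energy between the minima at the two ends of the path at B3LYP-D3(BJ)/def2-SVP in the gas phase.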